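Around the reacting atoms of `O=[C:9]([CH:2]=[N+:4]=[N-:8])[CH2:5]CC1CCC1>>[N:8]#[N:4].O=[C:9]=[CH:2][CH2:5]CC1CCC1`, the left-hand molecule carries a carbonyl group at C9, a diazo group at C2 and a methylene group at C5. The step drawn here, read from left to right, is a Wolff rearrangement. The reactant is a diazoketone, and C9 is its carbonyl carbon: it bears the oxygen and stands between C2 and C5. C2 bears one hydrogen and is joined to C9 on one side and by a double bond to N4 on the other. N4 carries the positive formal charge and is joined by a double bond to the terminal N8, which carries the negative formal charge. C5 bears two hydrogens; beyond it lie one unlabelled methylene group and then a cyclobutane ring, a saturated ring of four carbons attached through that methylene. No bond of the ring or of the unlabelled methylene stands among the bonds that change. In the step, C2-N4 breaks and the two nitrogens leave as a separate molecule, `[N:8]#[N:4]`, as N4-N8 rises to a triple bond. C5-C9 breaks and C5-C2 forms, which carries the chain from the carbonyl carbon to its neighbour, and C9-C2 rises to a double bond. The second product, `O=[C:9]=[CH:2][CH2:5]CC1CCC1`, is a ketene: what is new in it is the double bond between C9 and C2 and the bond from C2 to C5, with C9 now bearing the oxygen and C2 alone, and C2 bearing one hydrogen and C5. On geometries from B3LYP-D3(BJ)/def2-SVP throughout: electronic energies in the gas phase, with barriers from the reactant at its lowest located minimum. The barrier of this step: 43.9 kcal/mol at B3LYP/def2-SVP; 43.6 kcal/mol at B3LYP-D3(BJ)/def2-SVP; the move, -0.3 kcal/mol. The 97 steps of its class computed alike show 0.0 kcal/mol in the median for that change, eight of ten between -0.7 kcal/mol and +0.8 kcal/mol: this step lies inside that span. A small median move, 0.0 kcal/mol: on a next step of this class computed alike allow for 0.8 kcal/mol around the barrier at B3LYP/def2-SVP with the median added: so near the sum came to the barrier at B3LYP-D3(BJ)/def2-SVP in eight of ten or more of these steps. On this step itself 43.9 kcal/mol with the median added gives 43.9 kcal/mol, 0.3 kcal/mol from the 43.6 kcal/mol at B3LYP-D3(BJ)/def2-SVP: within that allowance. On the same geometries the more reliable ωB97M-V/def2-TZVP gives this step a barrier of 33.4 kcal/mol.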